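In the nitrile oxide `CC(=O)[C:4]#[N+:7][O-:3]` an acetyl group sits on C4, which is joined through N7 to the terminal O3. In the alkene `O=C(C(F)(F)F)[CH:1]=[CH2:6]` the carbon C1 carries a trifluoroacetyl group, and C6 is an unsubstituted methylene end. C4-C6 forms and O3-C1 forms, so a ring closes to give `CC(=O)[C:4]1=[N:7][O:3][C@H:1](C(=O)C(F)(F)F)[CH2:6]1`, in which the trifluoroacetyl group stands on the carbon next to the ring oxygen. The reacting atoms form a ring of five atoms at the transition state.

The forecaster reasoned that both acyl groups pull the frontier orbitals of their partners the same way. It reasoned that this should weaken the pairing of the two partners, and that the trifluoroacetyl group would still keep the methylene end reactive. The barrier was therefore expected in the usual range of such cycloadditions, somewhat above that of a well paired couple. For the reaction energy the forecaster argued that two pi bonds are traded for two sigma bonds, and that the acetyl group would stay conjugated with the ring's carbon-nitrogen double bond. A large release of energy was expected.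

As for the convention, the level is ωB97M-V/def2-TZVP//B3LYP-D3(BJ)/def2-SVP in the gas phase and the energies are given in electronic energy, unless something else is named; a barrier is counted from the separated molecules. For this saddle point the calculation finds a barrier in electronic energy above the separated molecules at ωB97M-V/def2-TZVP//B3LYP-D3(BJ)/def2-SVP in the gas phase that comes to 6.3 kcal/mol. The blind forecast of 12.0 kcal/mol for the barrier in electronic energy above the separated molecules at ωB97M-V/def2-TZVP//B3LYP-D3(BJ)/def2-SVP in the gas phase lies 5.7 kcal/mol over the calculated value. On the energy of the ring closure: the blind forecast of -48.0 kcal/mol for the reaction energy in electronic energy between the separate, relaxed molecules of the two sides at ωB97M-V/def2-TZVP//B3LYP-D3(BJ)/def2-SVP in the gas phase lies 1.9 kcal/mol over the calculated value and counts as a hit.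

The same saddle point can be quoted in other kinds of energy. With zero-point energy, going from electronic energy to electronic energy with zero-point energy at B3LYP-D3(BJ)/def2-SVP in the gas phase moves the barrier, counted from the separated molecules, by 0.8 kcal/mol, which counts as about the same. For the enthalpy, going from electronic energy to enthalpy at B3LYP-D3(BJ)/def2-SVP in the gas phase moves the barrier, counted from the separated molecules, by 0.3 kcal/mol, which counts as about the same. The free energy is a different matter: going from electronic energy to free energy (harmonic, 1 atm) at B3LYP-D3(BJ)/def2-SVP in the gas phase raises the barrier, counted from the separated molecules, by 12.9 kcal/mol. In the treatment of low modes after Grimme, the entropy of each vibration lies between that of a harmonic oscillator and that of a free rotor, closer to the rotor the softer the vibration, while zero-point energy and enthalpy stay harmonic. With it, going from electronic energy to free energy (low modes after Grimme, 1 atm) at B3LYP-D3(BJ)/def2-SVP in the gas phase raises the barrier, counted from the separated molecules, by 14.2 kcal/mol. The change of standard state leaves a barrier in free energy (harmonic, 1 M) above the separated molecules at ωB97M-V/def2-TZVP//B3LYP-D3(BJ)/def2-SVP in the gas phase that comes to 17.3 kcal/mol, and with both changes the result is a barrier in free energy (low modes after Grimme, 1 M) above the separated molecules at ωB97M-V/def2-TZVP//B3LYP-D3(BJ)/def2-SVP in the gas phase that comes to 18.6 kcal/mol.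

The level of theory is the remaining setting: keeping the structures of the saddle point and of the minima on both sides as B3LYP-D3(BJ)/def2-SVP gave them, the barrier in electronic energy above the separated molecules in the gas phase is 1.3 kcal/mol at B3LYP-D3(BJ)/def2-SVP, 0.1 kcal/mol at B3LYP-D3(BJ)/6-31G(d), 4.1 kcal/mol at B3LYP-D3(BJ)/def2-TZVP, 7.0 kcal/mol at ωB97X-D/6-311+G(d,p) and 6.3 kcal/mol at ωB97M-V/def2-TZVP.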